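Which bonds are made and broken in the reaction `CO[C:3](=O)[C@@:8]1(C)[CH:6]=[CH:2][C:1](c2cccc(F)c2)=[CH:4]1>>CO[C:3](=O)[C@H:4]1[C:8](C)=[CH:6][CH:2]=[C:1]1c1cccc(F)c1`, and what stands at each reacting atom on either side of it?

As drawn, from left to right, this step is a [1,5]-sigmatropic shift of an acyl group around a cyclopentadiene ring.

C3-C4 has to form and C3-C8 has to break; the four further changes are changes of bond order inside the ring. The reactant is a cyclopentadiene whose ring of five carbon atoms runs C8, C6, C2, C1, C4 and back to C8. C8 is its one saturated ring atom, a stereocentre with no hydrogen: it bears a methyl group and the ester group, which is attached through its carbonyl carbon C3. C3 carries the carbonyl oxygen and a methoxy group on both sides of the reaction. In the reactant its one link to the ring is C3-C8. The ring double bonds are C2-C6 and C4-C1, joined through the single bond C1-C2, and C8-C6 is a single bond. C1 bears a phenyl ring with fluorine at the meta position; C2, C4 and C6 bear one hydrogen each.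

C3 becomes attached to C4, the ring neighbour of C8. C2-C6 drops to a single bond, and C4-C1 drops to a single bond. C8-C6 rises to a double bond, and C1-C2 rises to a double bond. The product is a cyclopentadiene again, with C4 as its saturated ring atom and new stereocentre: C4 bears the ester group and its hydrogen, C8 keeps the methyl group as its one substituent, and C1 keeps the fluorophenyl group.

Counted from the reactant at its lowest located minimum; in this class one molecule passes through the saddle point; all at B3LYP-D3(BJ)/def2-SVP in the gas phase, the geometries and harmonic frequencies too. The energy that vibrations keep at absolute zero, the zero-point energy, differs between starting point and saddle point: that difference is added. The barrier goes from 26.3 kcal/mol in electronic energy to 25.0 kcal/mol with zero-point energy: by -1.3 kcal/mol. In the 145 reactions counted for this class the median correction is -1.0 kcal/mol, four in five from -1.5 kcal/mol to -0.8 kcal/mol. Taking 1.0 kcal/mol off the electronic barrier of each of these reactions gave the one with zero-point energy to within 0.5 kcal/mol in at least four cases in five: the margin to keep. Here: 25.3 kcal/mol with the median correction, 25.0 kcal/mol by the calculation: 0.3 kcal/mol apart, inside the margin.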